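`c1cc(N)c(cc1)-c1oc(nn1)-c1[c:8]([O-:9])c(C)ccc1.[CH3:7][Br:4]`

Two bonds are at stake in this step, O9-C7 and C7-Br4: `c1cc(N)c(cc1)-c1oc(nn1)-c1[c:8]([O-:9])c(C)ccc1.[CH3:7][Br:4]>>c1c(c(ccc1)-c1nnc(o1)-c1cccc([c:8]1[O:9][CH3:7])C)N.[Br-:4]`. O9-C7 is the new bond and C7-Br4 is lost. In the reactants the formal negative charge stands on O9; in the products it stands on Br4. O9 sits on C8 of a benzene ring. The same benzene ring carries a methyl group and a five-membered ring with two nitrogens and one oxygen, and this second ring bears an aminophenyl group.

In kind, the step is an SN2 attack on an alkyl halide by an aryloxide.

How high is the barrier of this step? And does it keep one value when the kind of energy or the zero of the count changes?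

For what comes next, the measure is gas-phase electronic energy, from the separate molecules, save where noted. The source of both geometries and energies is OrbMol v2, which is a neural network potential. The calculation gives the step a barrier of 7.0 kcal/mol, in electronic energy, above the isolated molecules. A single starting conformer underlies the barrier.

What becomes of that number in free energy? In the treatment of low modes after Grimme, the entropy of each vibration lies between that of a harmonic oscillator and that of a free rotor, the softer the vibration the closer to the rotor, while zero-point energy and enthalpy stay harmonic. For the same saddle point the computed value is a barrier of 19.2 kcal/mol, in free energy (low modes treated after Grimme, at 298 K and 1 atm), above the isolated molecules. The barrier from the separated molecules climbs by 12.2 kcal/mol when free energy replaces electronic energy.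

Where does the count begin? Two partners offer two zeros, and the separate molecules are one of them. With the other zero the computation finds a barrier of 16.1 kcal/mol, in electronic energy, above the two partners' complex. From the partners' complex the electronic barrier is 9.1 kcal/mol higher than from the separated molecules. The same saddle point, in the remaining combination, comes out at a barrier of 17.7 kcal/mol, in free energy, above the partners' complex. The potential imitates ωB97M-V in def2-TZVPD.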